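The forecaster's first thought on seeing the two structures concerned a single atom. The reaction as drawn is `C/[N:8]=[CH:6]/[CH:4]=[C:9](/C#N)[CH3:5]>>C[NH:8]/[CH:6]=[CH:4]\[C:9](C#N)=[CH2:5]`. In the reactant H5 sits on the methyl carbon C5, which is bonded to C9. C9 carries the cyano group and is double-bonded to C4, C4 is joined to C6, and C6 is double-bonded to N8, which bears the other methyl group. The H5-C5 bond breaks and the H5-N8 bond forms; C5-C9 and C4-C6 rise to double bonds, while C9-C4 and C6-N8 drop to single bonds.

The step drawn here, read from left to right, is a [1,5] sigmatropic shift of hydrogen from a methyl group, cis to the imine carbon and facing the lone pair of nitrogen, to the nitrogen of a 1-azadiene, giving a dienamine.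

The forecaster reasoned that H5 would travel as a neutral atom and that no separation of charge would be needed. It reasoned that the cyano group on C9 would make the methyl hydrogens slightly more acidic. It also argued that nitrogen would be a better acceptor for the hydrogen than a carbon end would be. The forecaster expected both effects to lower the barrier relative to an all-carbon chain. It reasoned that a long, partly broken carbon-hydrogen bond would still have to be paid for in the barrier. The forecaster judged that the product would be about as stable as the reactant or a bit more so. The forecaster concluded that the transition state should be central, with H5 roughly midway between C5 and N8. It expected the distance from H5 to N8 to be the shorter of the two at that point, because the equilibrium length of that bond should be shorter and nitrogen should be the better acceptor.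

The energy comes next, then the geometry of the saddle point, then the distance each bond has travelled in bond order. For the energies, what follows is enthalpy at ωB97M-V/def2-TZVP on geometries from B3LYP-D3(BJ)/def2-SVP in the gas phase, with each barrier counted from the reactant at its lowest located minimum, wherever nothing else is named. The calculation gives a barrier of 27.9 kcal/mol at ωB97M-V/def2-TZVP//B3LYP-D3(BJ)/def2-SVP in the gas phase, in enthalpy, above the reactant at its lowest located minimum. The blind forecast of 33.0 kcal/mol for the barrier in enthalpy above the reactant at its lowest located minimum at ωB97M-V/def2-TZVP//B3LYP-D3(BJ)/def2-SVP in the gas phase lies 5.1 kcal/mol over the calculated value. The overall step comes with a reaction energy of 3.1 kcal/mol at ωB97M-V/def2-TZVP//B3LYP-D3(BJ)/def2-SVP in the gas phase, in enthalpy, between the reactant and the product, each at its lowest located minimum.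

The saddle point itself carries a single imaginary frequency of 1794i cm-1. On the carbon side, the path starts with H5-C5 at 1.10 Å at the reactant end of the path. The optimised structure then has H5-C5 at 1.40 Å at the transition state. The forecast of 1.40 Å for H5-C5 is exactly the calculated value and counts as a hit.

The nitrogen side comes next, where the saddle point has H5-N8 at 1.31 Å. The forecast of 1.30 Å for H5-N8 is 0.01 Å shorter than the calculated value and counts as a hit. The same bond ends the path with H5-N8 at 1.02 Å at the product end of the path.

Bond orders give a second view of the same structure, and charges are IAO charges and bond orders are Wiberg bond orders in the IAO basis, at B3LYP-D3(BJ)/def2-SVP. The two bonds to H5 stand at an H5-N8 bond order of 0.45 at the transition state and an H5-C5 bond order of 0.44. Along the chain of heavy atoms, the bonds on their way to double bonds show a C5-C9 bond order of 1.29 and a C4-C6 bond order of 1.32. The two on their way to single bonds show a C9-C4 bond order of 1.43 and a C6-N8 bond order of 1.56.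

Measured against the two ends of the path, H5-N8 has covered 51% of the way to its product bond order, and H5-C5 has covered 54% of the way to its product bond order. On average the two forming and breaking bonds stand at 52% of their change in bond order. H5-C5 and H5-N8 are about equally far along at the transition state, with a synchronicity of 0.97 at the transition state. The imaginary mode gives a matching view of the motion of H5. Of the stretching of the two forming and breaking bonds in the imaginary mode, H5-N8 makes up 52%. Along the path the bonds change in one stage.

That leaves the position of the saddle point along the path. The blind forecast that the transition state would be central holds: the saddle point is central.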